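`C[c:7]1c(=O)o[cH:6][cH:1][cH:3]1.CO[C:8]#[C:5]C`

Start with C7, C8, C6 and C5, the four atoms where new bonds have to be made, in `C[c:7]1c(=O)o[cH:6][cH:1][cH:3]1.CO[C:8]#[C:5]C>>CO[C:8]1=[C:5](C)[C@@H:6]2OC(=O)[C@@:7]1(C)[CH:3]=[CH:1]2`. The step drawn here, read from left to right, is a Diels-Alder reaction of a 2-pyrone with an alkyne.

The pyrone `C[c:7]1[cH:3][cH:1][cH:6]oc1=O` is a ring of six atoms, five carbons and one oxygen. Going round it, C7 carries a methyl group and is bonded to the ring's carbonyl carbon; that carbon is bonded to the ring oxygen, and the ring oxygen to C6. C6, C1 and C3 each carry one hydrogen, and C3 closes the ring back to C7. As drawn, the ring has double bonds at C7-C3 and C1-C6, with a single bond at C3-C1 between them.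

The alkyne `C[C:5]#[C:8]OC` has its triple bond between C8 and C5. C8 carries a methoxy group through its oxygen, and C5 carries a methyl group. Neither alkyne carbon carries a hydrogen.

Two bonds form. C7-C8 joins the ring carbon with the methyl group, next to the carbonyl carbon, to the alkyne carbon with the methoxy group. C6-C5 joins the ring carbon next to the ring oxygen to the alkyne carbon with the methyl group. No bond breaks outright in this step; everything else is a change of bond order. C7-C3 drops to a single bond, C1-C6 drops to a single bond, and C3-C1 rises to a double bond. C8-C5 goes from a triple bond to a double bond.

The product `CO[C:8]1=[C:5](C)[C@H:6]2[CH:1]=[CH:3][C@:7]1(C)C(=O)O2` has C6 and C7 as its two ring-junction carbons, linked by three bridges: C5 and C8 with their double bond, C3 and C1 with theirs, and the ester link of ring oxygen and carbonyl carbon. C7 now has four carbon neighbours: its methyl group, the carbonyl carbon, C8 and C3. C6 has its hydrogen, the ring oxygen, C5 and C1. The methoxy group stays on C8 and the methyl group stays on C5, at the two ends of the new double bond.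

Counted from the complex of the two partners, the energies are electronic, at B3LYP-D3(BJ)/def2-SVP in the gas phase; how far a bond has come is measured by the share made of its change in Wiberg bond order from end to end of the path. The step has a barrier of 27.1 kcal/mol and a reaction energy of -30.8 kcal/mol. The saddle point has C7-C8 at 2.55 Å (bond order 0.20) and C6-C5 at 2.03 Å (bond order 0.44). There the two forming bonds have come 33% of their way on the mean; in its class, 157 steps computed alike, the median is 33% and eight of ten lie between 31% and 35%: this step lies inside that span. Halved at the median of their reaction energies, -31.9 kcal/mol, these steps show a median of 32% at the saddle points of the more downhill half and of 34% in the other half: in this class the bonds have come less far at the saddle points of the more downhill steps; this step is of the less downhill half. Its class beside two others computed alike, in the order of their median reaction energies; each gives that median and the median of how far the bonds have come at the saddle points: a hydroboration of an alkyne by a free monomeric borane, boron and hydrogen adding to one side over four centres, 52 steps: -48.6 kcal/mol, 28%; this step's class, 157 steps: -31.9 kcal/mol, 33%; a [3,3]-sigmatropic shift of an allylic azide (Winstein rearrangement), 47 steps: +3.7 kcal/mol, 53%. Within 2 points of the median of this step's class: there lie eight of ten or more of its steps, and so much a next step of the class has to allow for; less far the more downhill that next step is.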